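`C/[N:6]=[CH:5]/[O:2][CH:4]=O>>C[N:6]([CH:5]=[O:2])[CH:4]=O`

`C/[N:6]=[CH:5]/[O:2][C:4](=O)C1CCCC1>>C[N:6]([CH:5]=[O:2])[C:4](=O)C1CCCC1`

The two reactions shown share their class: either one, taken from left to right as drawn, is a Mumm rearrangement.

The two reactions differ in one group, the substituent on C4: a hydrogen atom in the hydrogen member, a cyclopentyl group in the cyclopentyl member. The cyclopentyl group is a saturated ring of five carbon atoms, attached through one ring carbon. The left-hand side of each reaction is a single molecule. Its N6 carries a methyl group and is double-bonded to C5; C5 carries a hydrogen atom and a single bond to O2; O2 is joined to C4, a carbonyl carbon with its own doubly bonded oxygen. The right-hand side is also a single molecule, in which N6 is bonded to three carbon atoms, the methyl carbon, C5 and C4, and both C5 and C4 are carbonyl carbons. In both members N6-C4 is the new bond, and O2-C4 is lost. C5-O2 rises to a double bond, and C5-N6 drops to a single bond. The changed group stands directly on C4, an atom whose bonds change, on both sides: on the left-hand side C4 is bonded to O2, on the right-hand side to N6.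

Gas phase and electronic energy are common to the four reaction energies; a difference of 1.0 kcal/mol or less is too close to call; above that, the lower reaction energy is the more negative or less positive one; either member's reaction energy is a difference between the reactant and the product, each at its lowest located minimum: right-hand side less left-hand side; the same structures, those optimised at B3LYP-D3(BJ)/def2-SVP, are used at both levels. Taken at M06-2X/def2-TZVP, the reaction energy is -20.4 kcal/mol in the hydrogen member's case and -18.5 kcal/mol in the cyclopentyl member's, so that the hydrogen member lies 1.9 kcal/mol lower. At ωB97M-V/def2-TZVP the reaction energy of the hydrogen member is -20.7 kcal/mol and that of the cyclopentyl member -18.7 kcal/mol: the hydrogen member is lower in reaction energy by 2.0 kcal/mol. Subtracting the hydrogen member's reaction energy from the cyclopentyl member's gives the energy of a formal exchange: the cyclopentyl member's reaction forwards, the hydrogen member's backwards. On going from M06-2X/def2-TZVP to ωB97M-V/def2-TZVP the reaction energy of the hydrogen member shifts by -0.3 kcal/mol, the one of the cyclopentyl member by -0.2 kcal/mol; with its sign, the difference is +1.9 kcal/mol before and +2.0 kcal/mol after the change, 0.1 kcal/mol apart. For 136 pairs from 109 reactions of the class, a reaction energy shifts by 0.3 kcal/mol in the median, a difference by 0.2 kcal/mol (sizes only); eight in ten differences change by 1.0 kcal/mol at most; a lower member can be named at M06-2X/def2-TZVP in 103 pairs: at ωB97M-V/def2-TZVP the same member is lower in 102, the other in none, and the call is too close in 1; this pair was itself counted. If a further pair from the class is to be judged, take the difference as it stands at M06-2X/def2-TZVP and use that value at ωB97M-V/def2-TZVP: eight pairs out of ten stay within 1.0 kcal/mol; the lower member stays the lower in 102 of 103 pairs that can be ranked; the 0.2 kcal/mol of a difference compares with 0.3 kcal/mol for a reaction energy on its own: larger, though not double; the accuracy of either level is not what these counts test. In this pair the difference changes by 0.1 kcal/mol, within the rule's 1.0 kcal/mol; at M06-2X/def2-TZVP as at ωB97M-V/def2-TZVP, the lower reaction energy belongs to the hydrogen member.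

How often such an estimate holds was counted on some computed cases of the class; for further cases it may hold less often.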